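Groups on and next to the reacting atoms, straight off the drawing: `C[CH2:7][C@@H:1](C)[C@H:4](N)[CH:5]=O>>C/[CH:1]=[CH:4]/N.C[CH2:7][CH:5]=O`. Its class: steps of two public data sets, computed anew, in which bonds between the same elements form, break and change their order in the same pattern.

One molecule goes in and two come out, with no other partner. The reactant is an open-chain amino aldehyde with five carbons in its main chain and a methyl branch. C5 is the aldehyde carbon: it bears one hydrogen, the doubly bonded oxygen and C4. C4, next door, bears the amino group, one hydrogen, C5 and C1. C1 bears a methyl group, one hydrogen, C4 and C7. C7 is the methylene carbon of the ethyl group on C1, so it bears two hydrogens and the terminal methyl group. C1 and C4 are both stereocentres as drawn. Note to self: the four reacting atoms are all carbons and sit in an unbroken row, C7, C1, C4, C5, with the amino group and the oxygen on the last two.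

Two bonds break: C1-C7 and C4-C5. One bond forms: C7-C5. C4-C1 rises to a double bond. The ethyl group changes partner from C1 to C5, and the formyl carbon C5 parts from C4. No bond to hydrogen changes, and the bonds to nitrogen and oxygen stay as drawn. At the saddle point C1, C4, C5 and C7 form a ring of four atoms.

New in the products: an alkene, drawn trans, with the methyl group and one hydrogen on C1 and the amino group and one hydrogen on C4; and propanal, with its ethyl group now on the aldehyde carbon C5.

The geometries come from B3LYP-D3(BJ)/def2-SVP; the barriers, electronic energies in the gas phase, count from the minimum at the reactant end of the path. This step's barrier is 83.2 kcal/mol at M06-2X/def2-TZVP and 84.1 kcal/mol at ωB97M-V/def2-TZVP: it moves by +0.9 kcal/mol. Over 413 steps of the class, computed alike, that change has a median of +0.6 kcal/mol; its middle eight tenths run from -0.9 kcal/mol to +1.7 kcal/mol: this step lies inside that span. In eight of ten or more of these steps the class's median, added to the barrier at M06-2X/def2-TZVP, gave the barrier at ωB97M-V/def2-TZVP to within 1.5 kcal/mol: on a next step of the class computed alike allow for that much. For this step the sum is 83.8 kcal/mol and the barrier at ωB97M-V/def2-TZVP 84.1 kcal/mol: 0.3 kcal/mol apart, within the allowance; without the median added the miss is 0.9 kcal/mol; this step is itself among the 413 steps counted.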